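The step is drawn as `C[CH2:7]/[CH:8]=[CH:9]\[N:1]=[CH2:3]>>C[CH-:7]/[CH:8]=[CH:9]\[NH+:1]=[CH2:3]`. C7 carries a methyl group and two hydrogens, one of them H7, and is bonded to C8; N1 is bonded to C9 and bears a terminal methylene, C3, through a double bond. In this step, as in every member of its class, a hydrogen-nitrogen bond forms and a carbon-hydrogen bond breaks; the members are steps that start from one molecule, all from two public data sets and recomputed here. In the steps of one class the same bonds change and the same ones share an atom; the members have at most 9 non-hydrogen atoms.

The reactant is a neutral open chain of six heavy atoms with no ring, running from the methyl carbon through C7, C8, C9 and N1 to C3. It holds two double bonds, C9-C8 and C3-N1, which share no atom and are joined by the single bond from C9 to N1. Across the C9-C8 double bond, C7 and N1 are drawn cis. N1 has no hydrogen in the reactant, and C8 and C9 stand between it and C7 along the chain. In this step, which starts from the one molecule, the C7-H7 bond breaks and the N1-H7 bond forms. In the product, N1 bears the former H7, C9 and C3 and has a formal positive charge, while C7 bears the methyl group and one hydrogen and has a formal negative charge.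

Barriers from the minimum at the reactant end of the path, in electronic energy, in the gas phase, on geometries optimised at B3LYP-D3(BJ)/def2-SVP. This step's barrier is 43.3 kcal/mol at B3LYP/def2-SVP and 42.7 kcal/mol at B3LYP-D3(BJ)/def2-SVP: it moves by -0.6 kcal/mol. In its class, 223 steps computed alike, the same change comes to -0.2 kcal/mol in the median and to between -0.6 kcal/mol and +0.2 kcal/mol in eight of ten: this step lies at the lower edge of that span. A small median move, -0.2 kcal/mol: the allowance is what to mind; the barrier at B3LYP-D3(BJ)/def2-SVP of a next step computed alike is estimated by its barrier at B3LYP/def2-SVP with the class's median added, give or take 0.4 kcal/mol: in the class itself that held for eight of ten or more of the steps. This step's own barriers, 43.3 kcal/mol at B3LYP/def2-SVP and 42.7 kcal/mol at B3LYP-D3(BJ)/def2-SVP, differ by 0.6 kcal/mol; the class's median added gives a sum of 43.1 kcal/mol, 0.4 kcal/mol away: within the allowance. This step belongs to the 223 steps counted.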